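Two bonds have to break in `CCC(=O)C[C@@:5]1([Cl:4])[N:7]=[N:8]1>>CCC(=O)C[C:5][Cl:4].[N:7]#[N:8]`, C5-N7 and C5-N8, and the drawing shows no bond forming. On the left, C5, N7 and N8 make up a three-membered ring, and C5 also carries Cl4 and a carbon chain that holds a ketone group. On the right, N7 and N8 have left as a molecule of their own, and C5 stays bonded to Cl4 and to the chain. The link N7-N8 is drawn double in the ring and triple in the departing molecule. As drawn, from left to right, this step is a loss of dinitrogen from a diazirine to a carbene.

Three matters are open at this point. How high does the saddle point between these structures stand above the reactant? What energy separates the two sides of the step? And how far do those numbers differ from one level of theory to another while the structures stay as they are?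

The saddle point and the minima on both sides were optimised at B3LYP-D3(BJ)/def2-SVP. Each further level in this discussion is a single-point energy on those geometries, and the discussion concerns this one saddle point alone, with no verdict on any level. What follows is electronic energy at B3LYP-D3(BJ)/def2-SVP in the gas phase wherever nothing else is named, with each barrier counted from the reactant at its lowest located minimum.

For the climb from the reactant to the saddle point, the calculation finds a barrier in electronic energy above the reactant at its lowest located minimum at B3LYP-D3(BJ)/def2-SVP in the gas phase that comes to 35.6 kcal/mol. The whole step comes out with a reaction energy in electronic energy between the separate, relaxed molecules of the two sides at B3LYP-D3(BJ)/def2-SVP in the gas phase that comes to 13.9 kcal/mol.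

The next single-point level to examine is PBE0-D3(BJ)/def2-TZVP. The saddle point here carries a barrier in electronic energy above the reactant at its lowest located minimum at PBE0-D3(BJ)/def2-TZVP//B3LYP-D3(BJ)/def2-SVP in the gas phase that comes to 36.3 kcal/mol. For the step as a whole, the computed figure is a reaction energy in electronic energy between the separate, relaxed molecules of the two sides at PBE0-D3(BJ)/def2-TZVP//B3LYP-D3(BJ)/def2-SVP in the gas phase that comes to 15.0 kcal/mol. Set against B3LYP-D3(BJ)/def2-SVP, PBE0-D3(BJ)/def2-TZVP//B3LYP-D3(BJ)/def2-SVP moves the barrier, counted from the reactant at its lowest located minimum, by 0.7 kcal/mol, which counts as about the same, both in electronic energy in the gas phase.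

There remains ωB97M-V/def2-TZVP, applied to the same optimised structures. The climb to the saddle point now appears as a barrier in electronic energy above the reactant at its lowest located minimum at ωB97M-V/def2-TZVP//B3LYP-D3(BJ)/def2-SVP in the gas phase that comes to 35.6 kcal/mol. Between the two sides of the step stands a reaction energy in electronic energy between the separate, relaxed molecules of the two sides at ωB97M-V/def2-TZVP//B3LYP-D3(BJ)/def2-SVP in the gas phase that comes to 7.6 kcal/mol. Set against B3LYP-D3(BJ)/def2-SVP, ωB97M-V/def2-TZVP//B3LYP-D3(BJ)/def2-SVP moves the barrier, counted from the reactant at its lowest located minimum, by 0.0 kcal/mol, which counts as about the same, both in electronic energy in the gas phase.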